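`C=C1C(=O)O[C@H](C[C:2](C)=[O:6])[C@@H]1CC1=C(C)CCC1=O.[FeH2:8]<-1<-2(<-[C-]#[O+])<-[NH:4](CC[P:7]2(C)C)CC[P:3]1(C)C`

The organic partner is a lactone with a five-membered ring, and its reacting ketone, C2-O6, lies on a side chain. C2 is bonded to O6, to a methyl group, and to a methylene group that joins the ring carbon bearing the ring oxygen. The neighbouring ring carbon holds a methylene link to a methylcyclopentenone, and an exocyclic methylene group sits beside the lactone carbonyl. The second partner is an iron hydride complex, and the step reads: `C=C1C(=O)O[C@H](C[C:2](C)=[O:6])[C@@H]1CC1=C(C)CCC1=O.[FeH2:8]<-1<-2(<-[C-]#[O+])<-[NH:4](CC[P:7]2(C)C)CC[P:3]1(C)C>>C=C1C(=O)O[C@H](C[C@H:2](C)[O-:6])[C@@H]1CC1=C(C)CCC1=O.[FeH+:8]<-1<-2(<-[P:7](C)(CC[NH:4]2CC[P:3]1(C)C)C)<-[C-]#[O+]`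

OrbMol v2 (a neural network potential) produced both energies and geometries. The two drawn molecules make up a single complex at the start. The ligands of Fe8 at the start include carbon monoxide and an amine pincer with two dimethylphosphino arms, and Fe8 also carries the hydrogens H8a and H8b, while N4 carries H4. What happens here is a hydride transfer from iron to a carbonyl carbon, which gives an ion pair. As drawn, C2-H8a forms, and Fe8-H8a breaks. The moving atom is H8a, and the end drawing gives O6 a negative charge and Fe8 a positive one. The enone and the exocyclic methylene group appear unchanged in both drawings, while C2 becomes a stereocentre.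

The drawing leaves several questions open. Which spin state do the three points share? How far has H8a travelled at the top of the barrier? Does H8a part from iron entirely? Does H4 stay on N4, and do the two ions separate?

All three points were computed with paired spins, as a singlet. Bond lengths at the start and the end are left out, as too few were checked. C2-H8a is 1.59 Å at the top of the barrier, and Fe8-H8a is 1.66 Å at the top of the barrier. At the top of the barrier O6-C2 reads 1.25 Å, and at the top of the barrier O6···H4 reads 1.76 Å. At the top of the barrier N4-H4 stands at 1.04 Å, and Fe8-H8b stands at 1.54 Å at the top of the barrier. Fe8-N4 is 2.07 Å at the top of the barrier, and Fe8-P7 is 2.18 Å at the top of the barrier. At the top of the barrier Fe8-P3 is 2.20 Å. The drawing leaves it out, but at the end H8a is still held by Fe8 as well. At the end H4 is still on N4 and holds O6, and the two ions lie together as a pair.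

OrbMol v2 imitates ωB97M-V/def2-TZVPD, and a small network trained at that level on like steps corrected the electronic energies. The electronic energies contain no zero-point energy, and a hydrogen moves in this step. The zero is the starting form, with gas-phase electronic energy. This step has an 11.9 kcal/mol barrier. The start is one located arrangement of the partners, in one conformer, which need not be the lowest. The second minimum sits 8.7 kcal/mol above the first. From the final form the path meets a barrier that comes to 3.2 kcal/mol for the way back. The earlier and later steps of the cycle were left out.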